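Start with the groups on the reacting atoms, in the step as drawn: `CC(C)(C)[C:8](/[CH:9]=[C:7](/C)[O:5][C:4](C)=O)=[O:2]>>CC(C)(C)/[C:8](=[CH:9]/[C:7](C)=[O:5])[O:2][C:4](C)=O`. On the left, C8 is a ketone carbon: it carries a tert-butyl group and the double bond to O2. Next to it stands C9, a carbon with one hydrogen, joined to C8 by a single bond and to C7 by a double bond. C7 carries a methyl group and O5, and O5 carries C4. C4 is the carbon of an acetyl group: beside O5 it holds a methyl group and a doubly bonded oxygen that has no label. The step drawn here, read from left to right, is a 1,5-shift of an acyl group between the two oxygens of an enol ester of a 1,3-dicarbonyl compound.

Now the bond changes, read off the two sides. O2-C4 forms and O5-C4 breaks: the acetyl group leaves O5 and ends up on O2. These are the one bond made and the one bond lost as drawn. The methyl group and the unlabelled oxygen stay on C4 on both sides. Between the two oxygens lies the chain of C8, C9 and C7, and the four bonds from O2 along that chain to O5 all change order. O2-C8 drops to a single bond. C8-C9 rises to a double bond. C9-C7 drops to a single bond. C7-O5 rises to a double bond, so O5 ends as a ketone oxygen.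

On the right, then, C7 is the ketone carbon, still with its methyl group. C8 is now the carbon of the enol ester, still with its tert-butyl group, and its oxygen O2 carries the acetyl group. C9 keeps its one hydrogen and has its double bond to C8. So `CC(=O)O/C(C)=C\C(=O)C(C)(C)C` and `CC(=O)/C=C(\OC(C)=O)C(C)(C)C` are isomers, each an enol ester that also holds a ketone. They differ in which end is which: in `CC(=O)O/C(C)=C\C(=O)C(C)(C)C` the ketone carbon bears the tert-butyl group and the ester oxygen stands on the carbon with the methyl group, and in `CC(=O)/C=C(\OC(C)=O)C(C)(C)C` these two places are swapped.

At B3LYP-D3(BJ)/def2-SVP in the gas phase: electronic energies, counted from the minimum at the reactant end of the path; a bond's progress is the share made of its change in Wiberg bond order between the path's two ends. The barrier comes to 12.1 kcal/mol, the reaction energy to -0.4 kcal/mol. At the saddle point O2-C4 measures 1.73 Å (bond order 0.48) and O5-C4 measures 1.73 Å (bond order 0.48). On the mean the two forming and breaking bonds have come 50% of their way at the saddle point; the 73 steps of its class computed alike show a median of 50%, eight of ten between 49% and 51%: this step lies at that median. Halved at the median of their reaction energies, +0.3 kcal/mol, these steps show a median of 50% at the saddle points of the half with the lower reaction energies and of 51% in the other half: within a point of each other: in this class the two halves do not part; this step is of the half with the lower reaction energies. Three classes computed alike, in the order of their median reaction energies, each with that median and with the median of how far the bonds have come at its saddle points: 57 steps of the kind a 1,3-dipolar cycloaddition of an azomethine imine to an alkyne: -58.7 kcal/mol, 24%; 434 steps of the kind a 1,3-dipolar cycloaddition of an azide to an alkene: -21.0 kcal/mol, 35%; this step's own class, 73 steps: +0.3 kcal/mol, 50%. A next step of this step's class has one point to allow for around the class's median: eight of ten or more of its steps keep within that.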